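One bond has to be made and two have to be broken in `C[C:6](=O)[NH:7][C:5]1(C)C[CH2:9]1>>[H]/[N:7]=[C:5](\C)C[CH2:9][C:6](C)=O`: C9-C6 forms, C5-C9 breaks and N7-C6 breaks. This step is classed by the bonds that change in it: a carbon-carbon bond forms, a carbon-carbon bond breaks, a carbon-nitrogen bond breaks and a carbon-nitrogen single bond becomes a double bond; the other members are steps that start from one molecule, taken from two public data sets and computed anew, that share this pattern. Of a structure only the changing bonds, and which of them have an atom in common, decide on membership; 10 non-hydrogen atoms is the largest member's size. The reactant is a secondary amide built on a cyclopropane ring of three carbons: C5, C9 and one unlabelled methylene. C5 is the substituted ring carbon, and it bears a methyl group and the amide nitrogen N7. C9 is a ring methylene. N7 carries one hydrogen and is joined to C6, the carbonyl carbon of an acetyl group, which bears the oxygen and a methyl group. The labelled atoms C5, N7, C6 and C9 are the reacting atoms, and at the saddle point they form a ring of four atoms. C5-N7 rises to a double bond. The product is an open chain, a ketone and an imine joined through two methylene groups, C9 and the unlabelled one: C6 now bears C9 as its link to the chain, N7 bears its hydrogen and the double bond to C5, and C5 bears its methyl group and the unlabelled methylene. Barriers from the minimum at the reactant end of the path, in electronic energy, in the gas phase, on geometries optimised at B3LYP-D3(BJ)/def2-SVP. This step's barrier is 72.1 kcal/mol at B3LYP-D3(BJ)/def2-SVP and 72.7 kcal/mol at ωB97M-V/def2-TZVP: it moves by +0.6 kcal/mol. Its class, 162 steps computed alike, has a median of +2.0 kcal/mol for that change, with eight of ten from -2.4 kcal/mol to +4.5 kcal/mol: this step lies inside that span. The class moves by +2.0 kcal/mol in the median, by less than its allowance; on a single step the median may help or not; what carries over to a next step computed alike is the barrier at B3LYP-D3(BJ)/def2-SVP plus the class's median, with an allowance of 4.4 kcal/mol, as an estimate of the barrier at ωB97M-V/def2-TZVP: it held in eight of ten or more of these steps. Taken as it is, this step's barrier at B3LYP-D3(BJ)/def2-SVP misses the one at ωB97M-V/def2-TZVP by 0.6 kcal/mol; the class's median added gives a sum of 74.1 kcal/mol, 1.4 kcal/mol away: within the allowance; on this step the median added makes the miss larger, not smaller. This step belongs to the 162 steps counted.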